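`CCC[NH2+:4][BH3-:3].[CH2:7]=[O:5]`

Notes to self on this one. On the left, N4 carries a propyl chain, H4, one further hydrogen and B3, and has a formal plus charge; B3 carries H3 and two further hydrogens, and has a formal minus charge. The partner is formaldehyde, where C7 bears two hydrogens and a double bond to O5. As drawn: `CCC[NH2+:4][BH3-:3].[CH2:7]=[O:5]>>CCC[NH:4][BH2:3].[CH3:7][OH:5]`. The step drawn here, read from left to right, is a transfer of two hydrogens from an amine borane to a carbonyl group. On the product side, H4-O5 and H3-C7 are new, while H4-N4 and B3-H3 are gone. C7-O5 drops to a single bond. One product is methanol: C7 now bears three hydrogens, the former H3 among them, and O5 bears the former H4. The other product is neutral: N4 bears the propyl chain, one hydrogen and B3, and B3 bears two hydrogens, with neither formal charge left. Only the level of the energy changes: the geometries are those of B3LYP-D3(BJ)/def2-SVP; reaction energies are differences between the separate, relaxed molecules of the two sides; all energies are electronic energies in the gas phase. This step's reaction energy is -28.8 kcal/mol at M06-2X/def2-TZVP and -26.4 kcal/mol at ωB97M-V/def2-TZVP, a shift of +2.4 kcal/mol. Among the 296 steps counted for this class, shifts run from +2.0 kcal/mol to +2.7 kcal/mol in eight cases of ten, with a median of +2.3 kcal/mol; this step is among those counted and lies inside that span. As to a further step of the class, the class's rule gives its reaction energy at ωB97M-V/def2-TZVP as the one at M06-2X/def2-TZVP plus 2.3 kcal/mol, with a margin of 0.4 kcal/mol (how far the span above reaches from its median); the margin tells how well the one level can stand in for the other in this class, not how accurate either is. For this step the rule yields -28.8 kcal/mol plus 2.3 kcal/mol, that is -26.5 kcal/mol; the calculation at ωB97M-V/def2-TZVP has -26.4 kcal/mol, a gap of 0.1 kcal/mol, inside the margin.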